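How high is the barrier for `C[S@@:7](=[O:8])[CH2:6]/[CH:9]=[CH:1]/c1cccc(Cl)c1>>C[S:7][O:8][C@H:1](c1cccc(Cl)c1)[CH:9]=[CH2:6]`, and what does its transition state look like?

The forecaster pictured a concerted shift in which S7, O8, C1, C9 and C6 would form one cyclic array. It reasoned that the lone pair on O8 would attack C1 as the double bond moved along the chain.

Now read the drawing slowly, atom by atom. On the left, S7 carries a methyl group, O8 and C6. C6 is a methylene carbon joined to C9, and C9 is double-bonded to C1. C1 carries a hydrogen and the ring with its chlorine. On the right, O8 stands between S7 and C1, and the methyl group is still on S7. C1 now carries the ring, a hydrogen and O8, and C9 is double-bonded to C6, which has become a terminal carbon. Walk from S7 through O8 to C1, on to C9 and C6, and back to S7: that closes the array of five atoms. C1-O8 forms, and C6-S7 breaks. In the same step C9-C6 rises to a double bond, C1-C9 drops to a single bond, and S7-O8 drops to a single bond.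

The step drawn here, read from left to right, is a [2,3]-sigmatropic rearrangement of an allylic sulfoxide or selenoxide (the Mislow-Evans type).

What could somebody holding only these structures say about the energy and the geometry? The forecaster reasoned that the aryl group on C1 would conjugate with the alkene in the reactant. It reasoned that this conjugation should raise the barrier. The forecaster judged the sulfoxide to be the more stable partner and expected the step to be uphill. It concluded that the transition state should be central. It expected a rearrangement open to heat and not a fast one. The forecaster expected C1-O8 and C6-S7 both to be long at the transition state. It reasoned that C6-S7 should be the longer of the two, since a bond to sulfur would be long to begin with and should already be cleaved to a good extent.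

Now for the height. Unless something else is named, barriers are counted from the reactant at its lowest located minimum and given in electronic energy, in the gas phase, at ωB97M-V/def2-TZVP//B3LYP-D3(BJ)/def2-SVP. One set of structures, the saddle point and the minima on both sides as optimised at B3LYP-D3(BJ)/def2-SVP, gives a barrier in electronic energy above the reactant at its lowest located minimum in the gas phase of 13.6 kcal/mol at B3LYP-D3(BJ)/def2-SVP, 16.3 kcal/mol at B3LYP/6-31G(d), 21.6 kcal/mol at M06-2X/6-31G(d), 17.6 kcal/mol at PBE0-D3(BJ)/def2-SVP and 26.5 kcal/mol at ωB97M-V/def2-TZVP. The blind forecast of 24.0 kcal/mol for the barrier in electronic energy above the reactant at its lowest located minimum at ωB97M-V/def2-TZVP//B3LYP-D3(BJ)/def2-SVP in the gas phase turned out 2.5 kcal/mol too low. The two ends of the step are separated by a 2.1 kcal/mol reaction energy at ωB97M-V/def2-TZVP//B3LYP-D3(BJ)/def2-SVP in the gas phase, in electronic energy, between the reactant and the product, each at its lowest located minimum.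

Next comes the geometry, beginning with the new carbon-oxygen bond. The product has C1-O8 measuring 1.43 Å at the product end of the path, and the saddle point has C1-O8 measuring 2.08 Å at the transition state. The forecast of 2.15 Å for C1-O8 turned out 0.07 Å too long, which counts as a hit.

The carbon-sulfur bond is the one that breaks. The reactant has C6-S7 measuring 1.89 Å at the reactant end of the path, and the saddle point shows C6-S7 measuring 2.59 Å at the transition state. The forecast of 2.35 Å for C6-S7 turned out 0.24 Å too short.

How far has each bond come at the saddle point? The charges are IAO charges and the bond orders are of Wiberg's kind, in the IAO basis, at B3LYP-D3(BJ)/def2-SVP. The two bonds that form and break show a bond order of 0.34 for C1-O8 at the transition state and a bond order of 0.28 for C6-S7. Beside them stand a bond order of 1.55 for C9-C6, a bond order of 1.36 for C1-C9 and a bond order of 1.16 for S7-O8.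

The atoms can be read the same way, each at both places on the path. The calculation sets S7 with a charge of 1.04 e at the reactant end of the path beside S7 with a charge of 0.64 e at the transition state. For the oxygen there is O8 with a charge of -0.87 e at the reactant end of the path beside O8 with a charge of -0.68 e at the transition state. The carbon taking the oxygen has C1 with a charge of -0.12 e at the reactant end of the path beside C1 with a charge of -0.02 e at the transition state. The carbon leaving sulfur has C6 with a charge of -0.37 e at the reactant end of the path beside C6 with a charge of -0.27 e at the transition state.

What remains is the position of the saddle point on the path. C1-O8 has made 35% of its change in bond order, while C6-S7 has made 65% of its change in bond order. C6-S7 is further along than C1-O8 at the transition state. The two forming and breaking bonds have made 50% of their change in bond order on average at the transition state, with a synchronicity of 0.69 at the transition state. The blind forecast that the transition state would be central holds: this is a central transition state.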